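`[CH:7]#[N+:5][CH2-:8].C[C@@H](Br)[CH:6]=[O:3]`

Two bonds have to be made here, C7-C6 and C8-O3, and none has to be broken outright. The reaction as drawn is `[CH:7]#[N+:5][CH2-:8].C[C@@H](Br)[CH:6]=[O:3]>>C[C@@H](Br)[C@H:6]1[CH:7]=[N:5][CH2:8][O:3]1`.

As drawn, from left to right, this step is a 1,3-dipolar cycloaddition of a nitrile ylide to a carbonyl group.

On the left stands `[CH:7]#[N+:5][CH2-:8]`, three heavy atoms in a row: C7 carries one hydrogen and a triple bond to N5, N5 carries the formal plus charge, and C8 is a methylene end with the formal minus charge. Its partner `C[C@@H](Br)[CH:6]=[O:3]` is an aldehyde: C6 carries one hydrogen and a double bond to O3, and next to C6 stands a carbon bearing a bromine atom, a methyl group and one hydrogen. The two ends of the three-atom chain go to the two ends of the carbonyl group, C7 to C6 and C8 to O3. C6-O3 drops to a single bond, and C7-N5 drops to a double bond. In `C[C@@H](Br)[C@H:6]1[CH:7]=[N:5][CH2:8][O:3]1` the formal charges are gone, and C6 has become a second stereocentre. That product is built on a five-membered ring holding one oxygen and one nitrogen, with the bromine on the side chain. All the atoms of both partners end up in the one molecule.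

Three things matter to anyone planning this: where the pass lies, how high it is, and in what order the two new bonds form.

For the numbers that come, the level is B3LYP-D3(BJ)/def2-SVP in the gas phase and the energies are given in electronic energy, unless something else is named; a barrier is counted from the complex of the two partners. In the same way, by bond order is meant the Wiberg bond order in the IAO basis.

The atoms to keep an eye on are C7 and C6 on one side, C8 and O3 on the other. 3% into the stretch of the path in which the bonds change, the electronic energy at B3LYP-D3(BJ)/def2-SVP in the gas phase stands at 0.7 kcal/mol above the complex of the two partners; C7-C6 is 2.43 Å long (bond order 0.16), C8-O3 is 2.77 Å long (0.05).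

Where on the way does the transition state lie? The transition state comes at 28% of the stretch of the path in which the bonds change.

How far have the bond changes come by then? Judged by how far the bond changes have come at the transition state, 24% on average (under 40% early, over 60% late), the transition state is early; the per cent of the stretch says where it lies on the way, which is another measure.

How high is that pass? The calculation finds a barrier of 2.3 kcal/mol in electronic energy above the complex of the two partners at B3LYP-D3(BJ)/def2-SVP in the gas phase. The second level gives a barrier of 2.7 kcal/mol in electronic energy above the complex of the two partners at ωB97M-V/def2-TZVP//B3LYP-D3(BJ)/def2-SVP in the gas phase.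

Which of the two new bonds forms first, C7-C6 or C8-O3, or do they form in step? Along the path C8-O3 lags behind C7-C6. C7-C6 is half changed at 38% of the stretch of the path in which the bonds change, and C8-O3 is half changed at 63% of that stretch. The path runs in one stage.

Now back to the same four atoms, C7, C6, C8 and O3. 74% into the stretch of the path in which the bonds change, the electronic energy at B3LYP-D3(BJ)/def2-SVP in the gas phase stands at 19.1 kcal/mol below the complex of the two partners; C7-C6 is 1.55 Å long (bond order 0.93), C8-O3 is 2.04 Å long (0.59).

The point at 74% of that stretch is not the path's end: its energy stands 31.8 kcal/mol above the minimum at the product end of the path. For the step as a whole, the calculation gives a -50.9 kcal/mol reaction energy in electronic energy between the minima at the two ends of the path at B3LYP-D3(BJ)/def2-SVP in the gas phase. For steps of this kind the more reliable ωB97M-V/def2-TZVP puts the reaction energy about 7 kcal/mol lower than B3LYP-D3(BJ)/def2-SVP does, which would make it about -58 kcal/mol for this step.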